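`CC(=O)/[CH:3]=[CH:9]/[CH:6]=[CH2:1].COC(OC)[CH:5]=[O:8]`

One group differs between these two dienes: the substituent on C3. In one it is an acetyl group, `[CH2:1]=[CH:6]/[CH:9]=[CH:3]/C(C)=O`, and in the other a methylthio group, `[CH2:1]=[CH:6]/[CH:9]=[CH:3]/SC`. The four-carbon chain C3, C9, C6, C1 is common to both, and both meet the same aldehyde, `COC([CH:5]=[O:8])OC`, which carries a dimethoxymethyl group on its carbonyl carbon C5.

The acetyl reaction as drawn is `CC(=O)/[CH:3]=[CH:9]/[CH:6]=[CH2:1].COC(OC)[CH:5]=[O:8]>>COC(OC)[C@@H:5]1[C@@H:3](C(C)=O)[CH:9]=[CH:6][CH2:1][O:8]1`, and the methylthio one is `CS/[CH:3]=[CH:9]/[CH:6]=[CH2:1].COC(OC)[CH:5]=[O:8]>>COC(OC)[C@H:5]1[C@H:3](SC)[CH:9]=[CH:6][CH2:1][O:8]1`. Two bonds form: C3-C5 and C1-O8. Reading along the drawing, C5-O8 drops to a single bond, C3-C9 and C6-C1 each drop to a single bond, and C9-C6 rises to a double bond. The product is a six-membered ring with O8 in it.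

The changed group sits directly on an atom that gains a bond: C3 is one end of C3-C5. The other new bond, C1-O8, starts at the opposite end of the chain, three bonds away from C3.

Anyone swapping one group for the other has a few plain questions. What happens to the barrier? Does the bond at the substituted carbon stand at a different stage in the transition state from the bond at the other end? How evenly do the two new bonds come on? Does the swap show up in where the step ends?

The setting, unless another is named: electronic energy, ωB97M-V/def2-TZVP//B3LYP-D3(BJ)/def2-SVP, the gas phase, with a barrier measured from the separated molecules. Between the two dienes, going from the methylthio member to the acetyl member lowers the barrier in electronic energy above the separated molecules at ωB97M-V/def2-TZVP//B3LYP-D3(BJ)/def2-SVP in the gas phase by 1.9 kcal/mol, from 22.6 kcal/mol to 20.7 kcal/mol.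

Now to the transition states themselves. Both are exo, and the acetyl member's is s-trans. In each, the reacting atoms form a ring of six atoms. Bond orders are Wiberg bond orders in the IAO basis, at B3LYP-D3(BJ)/def2-SVP. Start with C3-C5, the bond on the carbon that carries the changed group, and then set C1-O8 beside it. The two members are about the same in the mean share of their change in bond order that the two forming bonds have made, the share of its change in bond order that C3-C5 has made and the share of its change in bond order that C1-O8 has made, all at the transition state. Within the methylthio member, C3-C5 and C1-O8 are about equally far along at the transition state of the methylthio member.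

How evenly do the new bonds come on in each case? The acetyl member shows a synchronicity of 0.94 at the transition state of the acetyl member, and the methylthio member has a synchronicity of 0.99 at the transition state of the methylthio member.

Where on the path does the saddle point stand? The transition state is central in both members.

Then the far side of the step, the two ring products. Here the reaction energy in electronic energy between the separate, relaxed molecules of the two sides at ωB97M-V/def2-TZVP//B3LYP-D3(BJ)/def2-SVP in the gas phase for the methylthio member, -28.2 kcal/mol, and that for the acetyl member, -28.3 kcal/mol, are about the same.

One last look at the two barriers, at the level used for the geometries: the barrier in electronic energy above the separated molecules at B3LYP-D3(BJ)/def2-SVP in the gas phase for the methylthio member, 15.3 kcal/mol, is higher than that for the acetyl member, 13.6 kcal/mol.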